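In `CC(N)([NH2:8])[CH:2]1[O:6][CH:7]1C>>C[C@@]1(N)[NH2+:8][C@@H:7](C)[C@@H:2]1[O-:6]`, the bond to be made is C7-N8 and the bond to be broken is C7-O6. The steps of one class all share one pattern of changing bonds between the same elements; in this step a carbon-nitrogen bond forms and a carbon-oxygen bond breaks; the members are steps that start from one molecule, taken from two public data sets and computed anew. The class takes in which changing bonds share an atom and leaves out all else in a structure; in size the members go up to 10 non-hydrogen atoms.

What does the reactant hold at the reacting atoms? It is one neutral molecule built on a three-membered ring of C2, O6 and C7. C7 carries a methyl group and one hydrogen. C2 carries one hydrogen and, outside the ring, a bond to an unlabelled carbon. That carbon bears a methyl group and two amino groups, and the nitrogen of one of these amino groups is N8, with its two hydrogens.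

Where do the two ends of the new bond stand in the drawing? Both lie in the one molecule. Two atoms stand between N8 and C7 along the chain: the unlabelled carbon and C2.

What is new in the product? C7-N8 closes a four-membered ring of N8, C7, C2 and the unlabelled carbon, and the three-membered ring is gone. N8 has four bonds, to two carbons and two hydrogens, and a formal positive charge. O6 is bonded to C2 alone and has a formal negative charge.

Both barriers count from the minimum at the reactant end of the path, at B3LYP-D3(BJ)/def2-SVP, with geometries and harmonic frequencies of that level, as an ideal gas at 298.15 K and 1 atm; in this class one molecule passes through the saddle point. A Gibbs free energy of activation adds to the electronic barrier the changes in zero-point energy, thermal enthalpy and, times minus the temperature, entropy. This step's barrier goes from 45.7 kcal/mol in electronic energy to 43.9 kcal/mol in free energy: by -1.8 kcal/mol. 111 of this class's steps give a median correction of -1.6 kcal/mol; their middle four fifths span -2.4 kcal/mol to -0.5 kcal/mol; the step told here lies inside that range. Taking 1.6 kcal/mol off the electronic barrier of each of these steps gave the one in free energy to within 1.1 kcal/mol in at least four cases in five: the margin to keep. Here: 44.1 kcal/mol with the median correction, 43.9 kcal/mol by the calculation: 0.2 kcal/mol apart, inside the margin.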